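In `CC(C)(C)[C@@H:3]([CH:2]=[CH2:9])[O:8][C:7](C)=[CH2:4]` the carbon C3 carries a tert-butyl group, the ether oxygen O8 and the vinyl group made of C2 and C9. On the other side of O8 stands C7, which bears a methyl group and the methylene end C4. The product `CC(C)(C)/[CH:3]=[CH:2]/[CH2:9][CH2:4][C:7](C)=[O:8]` is a methyl ketone with an internal alkene next to the tert-butyl group. Reading one structure against the other, C4-C9 forms and O8-C3 breaks. C7-O8 rises to a double bond and C3-C2 rises to a double bond, while C4-C7 drops to a single bond and C2-C9 drops to a single bond. The reacting atoms form a ring of six atoms at the transition state, and the shape treated here is the boat.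

The forecaster reasoned that the cyclic array of six atoms should shift its electrons in one pericyclic event. For the reaction energy, the forecaster argued that trading a carbon-carbon double bond for a carbonyl group should release much energy. It reasoned that the new alkene would be the more substituted one, and that moving the tert-butyl group onto a trigonal carbon should add somewhat to the release. For the barrier, the forecaster thought that the boat would overlap its two halves less well than a chair. It expected the methyl group and the tert-butyl group to come closer in the boat, so the boat should lie above a chair saddle point of this kind of ether.

An energy needs its convention: energies are given in electronic energy at ωB97M-V/def2-TZVP//B3LYP-D3(BJ)/def2-SVP in the gas phase, unless something else is named, and a barrier is counted from the reactant at its lowest located minimum. For the climb to the boat saddle point the calculation finds a 33.9 kcal/mol barrier in electronic energy above the reactant at its lowest located minimum at ωB97M-V/def2-TZVP//B3LYP-D3(BJ)/def2-SVP in the gas phase. The blind forecast of 33.0 kcal/mol for the barrier in electronic energy above the reactant at its lowest located minimum at ωB97M-V/def2-TZVP//B3LYP-D3(BJ)/def2-SVP in the gas phase lies 0.9 kcal/mol under the calculated value and counts as a hit. Across the whole step the computed result is a -19.1 kcal/mol reaction energy in electronic energy between the separate, relaxed molecules of the two sides at ωB97M-V/def2-TZVP//B3LYP-D3(BJ)/def2-SVP in the gas phase. On the energy of reaction, the blind forecast of -20.0 kcal/mol for the reaction energy in electronic energy between the separate, relaxed molecules of the two sides at ωB97M-V/def2-TZVP//B3LYP-D3(BJ)/def2-SVP in the gas phase lies 0.9 kcal/mol under the calculated value and counts as a hit.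

The starting point of the count can be moved to the end of the path itself, which leaves a 34.0 kcal/mol barrier in electronic energy above the minimum at the reactant end of the path at ωB97M-V/def2-TZVP//B3LYP-D3(BJ)/def2-SVP in the gas phase. Next the level is varied on fixed geometries: with the saddle point and the minima on both sides kept as optimised at B3LYP-D3(BJ)/def2-SVP, the barrier in electronic energy above the reactant at its lowest located minimum in the gas phase comes to 27.5 kcal/mol at B3LYP-D3(BJ)/def2-SVP, 28.5 kcal/mol at B3LYP/6-31G(d), 35.2 kcal/mol at M06-2X/6-31G(d), 30.9 kcal/mol at PBE0-D3(BJ)/def2-SVP and 33.9 kcal/mol at ωB97M-V/def2-TZVP. Against the level of the geometry, going from B3LYP-D3(BJ)/def2-SVP to B3LYP/6-31G(d)//B3LYP-D3(BJ)/def2-SVP, in electronic energy in the gas phase, moves the barrier, counted from the reactant at its lowest located minimum, by 1.0 kcal/mol, which counts as about the same. With another functional, going from B3LYP-D3(BJ)/def2-SVP to PBE0-D3(BJ)/def2-SVP//B3LYP-D3(BJ)/def2-SVP, in electronic energy in the gas phase, raises the barrier, counted from the reactant at its lowest located minimum, by 3.4 kcal/mol. In turn, going from B3LYP-D3(BJ)/def2-SVP to M06-2X/6-31G(d)//B3LYP-D3(BJ)/def2-SVP, in electronic energy in the gas phase, raises the barrier, counted from the reactant at its lowest located minimum, by 7.7 kcal/mol. The medium comes at the end. For the toluene continuum, going from the gas phase to the SMD (solvation model based on density) continuum model of toluene at B3LYP-D3(BJ)/def2-SVP, in electronic energy, moves the barrier, counted from the reactant at its lowest located minimum, by 0.6 kcal/mol, which counts as about the same. For acetonitrile, going from the gas phase to a conductor-like polarizable continuum model of acetonitrile at B3LYP-D3(BJ)/def2-SVP, in electronic energy, lowers the barrier, counted from the reactant at its lowest located minimum, by 1.2 kcal/mol.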